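Bonds to make in `[CH:4]#[N+:9][O-:1].CC[C:6](C)=[S:3]>>CC[C@@:6]1(C)[O:1][N:9]=[CH:4][S:3]1`: C4-S3 and O1-C6. Nothing breaks outright as drawn. S3-C6 drops to a single bond. C4-N9 is a triple bond on the left and stands as a double bond on the right. N9-O1 is drawn single on both sides. Reading around the product `CC[C@@:6]1(C)[O:1][N:9]=[CH:4][S:3]1`: C6 to O1, O1 to N9, N9 to C4, C4 to S3, S3 back to C6, so a five-membered ring closes. C6 carries the methyl and ethyl groups from the sulfur partner `CCC(C)=S`, and that partner is the same in both reactions.

Now the one change. The chloro member starts from `[O-:1][N+:9]#[C:4]Cl`, with chlorine on C4 where the hydrogen member has hydrogen, and it ends at `CC[C@@:6]1(C)[O:1][N:9]=[C:4](Cl)[S:3]1`. C4 is one end of the new C4-S3 bond, so the varied group stands directly on an atom that gains a bond.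

Open questions for these notes: what does the swap do to the barrier? Does anything differ at the transition state, around C4 or around O1-C6? Where does each step end?

Energies now. What follows is electronic energy at ωB97M-V/def2-TZVP on geometries from B3LYP-D3(BJ)/def2-SVP in the gas phase wherever nothing else is named, with each barrier counted from the separated molecules. For this pair, from the hydrogen member to the chloro member the barrier in electronic energy above the separated molecules at ωB97M-V/def2-TZVP//B3LYP-D3(BJ)/def2-SVP in the gas phase goes down by 3.6 kcal/mol, from 5.7 kcal/mol to 2.1 kcal/mol.

On to the two transition states, taken in the order the change points to. Charges are IAO charges and bond orders are Wiberg bond orders in the IAO basis, at B3LYP-D3(BJ)/def2-SVP. Placing both on the path, the transition state is early in both members.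

The chlorine stands on C4. The bond to ask about now is C4-S3. How far has it come in each member? C4-S3 has made 25% of its change in bond order at the transition state of the hydrogen member, and C4-S3 has made 20% of its change in bond order at the transition state of the chloro member.

Then the atom carrying the group. What charge sits on C4 in each member? The charge on C4 at the transition state of the chloro member, -0.05 e, is more positive than that at the transition state of the hydrogen member, -0.13 e.

Next up: O1-C6, the other new bond, and the charges on O1, S3 and C6. The two members are about the same in the share of its change in bond order that O1-C6 has made, the charge on O1, the charge on S3 and the charge on C6, all at the transition state.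

Where does each step end, once the ring is closed? The reaction energy in electronic energy between the separate, relaxed molecules of the two sides at ωB97M-V/def2-TZVP//B3LYP-D3(BJ)/def2-SVP in the gas phase for the hydrogen member, -48.3 kcal/mol, is higher than that for the chloro member, -58.0 kcal/mol.

One check to keep for later: how far does the effect on the barrier hang on the method? The barrier in electronic energy above the separated molecules at B3LYP-D3(BJ)/def2-SVP in the gas phase for the chloro member, -2.2 kcal/mol, is lower than that for the hydrogen member, 1.7 kcal/mol.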